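The ring of atoms in which the bonds change can be read from the labels of the reaction as drawn: `C/[CH:4]=[CH:6]/[CH:5]=[CH:1]/C.CC[C:3](C)=[S:2]>>CC[C@:3]1(C)[C@@H:4](C)[CH:6]=[CH:5][C@@H:1](C)[S:2]1`. As drawn, from left to right, this step is a hetero-Diels-Alder reaction of a diene with a thiocarbonyl compound. The left side holds two molecules. The diene `C/[CH:4]=[CH:6]/[CH:5]=[CH:1]/C` has a double bond between C4 and C6 and another between C5 and C1, linked through the single bond C6-C5, and both double bonds are drawn trans. Its end carbons, C4 and C1, each bear one methyl group and one hydrogen. The thiocarbonyl compound `CC[C:3](C)=[S:2]` has a double bond between C3 and S2, and C3 bears a methyl group and an ethyl group. The right side holds one molecule, `CC[C@@:3]1(C)[S:2][C@H:1](C)[CH:5]=[CH:6][C@@H:4]1C`, whose six-membered ring consists of five carbons and one sulfur. The atoms of both molecules reappear in this one product, and no fragment leaves. Two bonds form: C4-C3 joins one end of the diene to the thiocarbonyl carbon, and C1-S2 joins the other end to the sulfur. C4-C6 drops to a single bond, C5-C1 drops to a single bond, and C3-S2 drops to a single bond, while C6-C5 rises to a double bond. C3, C4 and C1 are the three stereocentres of the product, each drawn with a defined configuration. Energies, geometries and harmonic frequencies alike come from B3LYP-D3(BJ)/def2-SVP, gas phase; in this class two molecules become one; the two reaction energies told here are taken between the separate, relaxed molecules of the two sides, as the product side's energy less the reactant side's. For this step the calculation gives a reaction energy of -33.0 kcal/mol in electronic energy and of -28.2 kcal/mol with zero-point energy: its correction is +4.8 kcal/mol. Zero-point energy is what vibrations hold even at absolute zero, and the correction is its change from the reactant side to the product side; one molecule made from two has more vibrations than the two had together. For the 30,156 computed steps of whatever class in which two molecules become one, the largest with 28 non-hydrogen atoms, +4.5 kcal/mol is the median correction, and from +3.4 kcal/mol to +5.6 kcal/mol lie four in five; for a step whose class is not counted, that gives the rule by the count of molecules: electronic reaction energy plus 4.5 kcal/mol, margin 1.1 kcal/mol. That margin comes from the classes counted, most of them cycloadditions, and holds less often outside them. In this class by itself 160 steps are counted: a median correction of +3.9 kcal/mol, with four in five from +3.1 kcal/mol to +4.7 kcal/mol; this step lies over that range. With the class known, add 3.9 kcal/mol to a further step's electronic reaction energy to get the one with zero-point energy, with a margin of 0.8 kcal/mol (how far that range reaches from its median: at least four in five of the counted steps stay within that margin); it is the correction's spread that the margin measures: how accurate the reaction energy is at this level is another matter. For this step the estimate by the count of molecules is -28.5 kcal/mol, the computed value -28.2 kcal/mol: 0.3 kcal/mol away, inside the count's margin of 1.1 kcal/mol. Worked with the class's median, -33.0 kcal/mol plus 3.9 kcal/mol comes to -29.1 kcal/mol, which lies 0.9 kcal/mol from the computed -28.2 kcal/mol, outside the class's margin of 0.8 kcal/mol; of the two the rule by the count of molecules lands nearer.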